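`c1ccc([N+:2](=[CH2:7])[O-:1])cc1.C[C:9]#[C:5]C>>C[C:9]1=[C:5](C)[O:1][N:2](c2ccccc2)[CH2:7]1`

`C1CC1[N+:2](=[CH2:7])[O-:1].C[C:9]#[C:5]C>>C[C:9]1=[C:5](C)[O:1][N:2](C2CC2)[CH2:7]1`

One class holds both reactions shown: taken from left to right as drawn, either one is a 1,3-dipolar cycloaddition of a nitrone to an alkyne.

The phenyl member and the cyclopropyl member share one left-hand partner, an alkyne in which C9 and C5 are joined by a triple bond and each bears a methyl group. The other left-hand partner in each is a nitrone: N2 carries a formal positive charge and holds a double bond to the methylene carbon C7 and a single bond to O1, which carries a formal negative charge. The right-hand side of each reaction is one neutral molecule with a ring of five atoms, running O1, N2, C7, C9, C5. Two bonds are new there: C7-C9 forms between the methylene carbon and one alkyne carbon, and O1-C5 forms between the oxygen and the other alkyne carbon. C7-N2 drops to a single bond, and C9-C5 is a double bond on the right-hand side. No pair of atoms bonded on the left-hand side is left unbonded on the right-hand side. The one group changed is the substituent on N2: a six-membered carbon ring in the phenyl member, a three-membered carbon ring in the cyclopropyl member. On each side of both reactions, one carbon of that ring is bonded directly to N2, so the group stands on an atom whose bonds change.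

Structures are not part of the comparison: reactants and products are those optimised at B3LYP-D3(BJ)/def2-SVP for both levels; the reaction energies compared are electronic ones, for the gas phase; a reaction energy is, for both members, the difference between the separate, relaxed molecules of the two sides, left-hand side subtracted from right-hand side; a difference of 1.0 kcal/mol or less is too close to call; above that, the lower reaction energy is the more negative or less positive one.

At B3LYP-D3(BJ)/def2-SVP the reaction energy of the phenyl member is -53.2 kcal/mol and that of the cyclopropyl member -48.0 kcal/mol; the two differ by 5.2 kcal/mol, with the phenyl member the lower.

Taken at ωB97M-V/def2-TZVP, the reaction energy is -52.6 kcal/mol in the phenyl member's case and -49.9 kcal/mol in the cyclopropyl member's, so that the phenyl member lies 2.7 kcal/mol lower.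

The difference, the cyclopropyl member's reaction energy less the phenyl member's, is what a formal exchange would cost or give: the cyclopropyl member's reaction forwards together with the phenyl member's backwards.

The step from B3LYP-D3(BJ)/def2-SVP to ωB97M-V/def2-TZVP changes the reaction energy of the phenyl member by +0.6 kcal/mol and that of the cyclopropyl member by -1.9 kcal/mol; with its sign, the difference is +5.2 kcal/mol before and +2.7 kcal/mol after the change, 2.5 kcal/mol apart.

For 474 counted pairs from 451 reactions of the class, by size, reaction energies shift by 1.0 kcal/mol in the median and differences change by 0.7 kcal/mol; eight in ten differences change by no more than 1.9 kcal/mol; ranking is possible at B3LYP-D3(BJ)/def2-SVP for 310 pairs: at ωB97M-V/def2-TZVP the ranking comes out the same in 280, opposite in 1, too close to call in 29; the pairs counted for the class include this pair.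

On a further pair from this class, estimate the difference at ωB97M-V/def2-TZVP by the one at B3LYP-D3(BJ)/def2-SVP; eight times out of ten the two lie within 1.9 kcal/mol; of the 310 ranked pairs the ranking survives in 280; a difference changes by 0.7 kcal/mol in the median, a reaction energy on its own shifts by 1.0 kcal/mol: more, though not twice as much; the counts compare one setting with the other and give no verdict on either level.

In this pair the difference changes by 2.5 kcal/mol, outside the rule's 1.9 kcal/mol; and the phenyl member keeps the lower reaction energy from B3LYP-D3(BJ)/def2-SVP to ωB97M-V/def2-TZVP.

How often such an estimate holds was counted on some computed cases of the class; for further cases it may hold less often.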